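Student: How high is the barrier when `C[O:8][C:3](=O)[O:9][CH2:4][C:7]#[N:2]` gives up carbon dioxide and closes to the small ring, and what does the transition state look like?

Tutor: Let us begin where a forecaster began who saw nothing but the drawn structures. The forecaster thought that the starting carbonate was an ordinary, relaxed molecule. It reasoned that the linear cyano group would resist being bent. On the product side the forecaster pictured a three-membered ring with a double bond inside it, and it judged that the departing carbon dioxide would fall short of paying for that ring. A step with so costly a product should, the forecaster argued, have a late transition state. In such a transition state the new bond C4-N2 was expected to be fairly well made, and the old bond C4-O9 was expected to be largely severed. For the barrier, the forecaster reasoned that the cyano group would have to bend severely and that four bond changes would have to be kept going at once. It concluded that the climb should lie above the range of ordinary thermal reactions.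

Now read the structures yourself, with the labels in place: `C[O:8][C:3](=O)[O:9][CH2:4][C:7]#[N:2]>>C[O:8][C:7]1=[N:2][CH2:4]1.O=[C:3]=[O:9]`. The methoxy oxygen O8 leaves the carbonate carbon C3, so C3-O8 breaks, and O8-C7 forms at the carbon of the cyano group. The methylene carbon C4 lets go of O9, so C4-O9 breaks, and C4-N2 forms to close the ring of three atoms in `COC1=NC1`. What remains of the carbonate is `O=C=O`. At the transition state the reacting atoms form a ring of six atoms.

The geometry comes next, and the ring closure is the natural place to start. The optimised saddle point has a C4-N2 distance of 2.28 Å at the transition state. On that distance, the forecast of 1.95 Å for C4-N2 is 0.33 Å shorter than the calculated value. For scale, the same contact ends as a C4-N2 distance of 1.57 Å at the product end of the path. The bond that C4 gives up starts as a C4-O9 distance of 1.42 Å at the reactant end of the path, and the saddle point shows a C4-O9 distance of 1.97 Å at the transition state. The forecast of 2.05 Å for C4-O9 is 0.08 Å longer than the calculated value and counts as a hit. The transfer of the methoxy group can be read in the same way: the calculation finds an O8-C7 distance of 1.54 Å and a C3-O8 distance of 1.78 Å.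

How far has each bond come? A word on the yardstick: bond orders are Wiberg bond orders in the IAO basis and charges are IAO charges, at B3LYP-D3(BJ)/def2-SVP. For the two breaking bonds, C4-O9 stands at 64% of its change in bond order at the transition state, and C3-O8 stands at 61% of its change in bond order. For the two forming bonds, O8-C7 stands at 60% of its change in bond order, while C4-N2 stands at 39% of its change in bond order. Over the whole set, on average the four forming and breaking bonds stand at 56% of their change in bond order. The same analysis yields a synchronicity of 0.90 at the transition state, and the path has a single stage. Regarding where the saddle point sits along the path, the blind forecast that the transition state would be late does not hold: the transition state is central.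

The charges tell how the cyano group responds. The nitrogen goes from N2 with a charge of -0.20 e at the reactant end of the path to N2 with a charge of -0.37 e at the transition state. Its carbon neighbour goes from C7 with a charge of 0.12 e at the reactant end of the path to C7 with a charge of 0.22 e at the transition state.

That leaves your question about the height. The convention is this: unless something else is named, an energy here is an electronic energy at ωB97M-V/def2-TZVP on geometries from B3LYP-D3(BJ)/def2-SVP in the gas phase, and a barrier is counted from the minimum at the reactant end of the path. The two ends of the path are separated by a reaction energy of 21.7 kcal/mol in electronic energy between the minima at the two ends of the path at ωB97M-V/def2-TZVP//B3LYP-D3(BJ)/def2-SVP in the gas phase. The climb itself comes out as a barrier in electronic energy above the minimum at the reactant end of the path at ωB97M-V/def2-TZVP//B3LYP-D3(BJ)/def2-SVP in the gas phase that comes to 83.4 kcal/mol. Set against that number, the blind forecast of 65.0 kcal/mol for the barrier in electronic energy above the minimum at the reactant end of the path at ωB97M-V/def2-TZVP//B3LYP-D3(BJ)/def2-SVP in the gas phase lies 18.4 kcal/mol under the calculated value.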